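How high is the barrier of the step `CC(=O)c1ccc([SiH2:1][CH2:6]/[CH:7]=[CH:3]/C)cc1>>CC(=O)c1ccc([SiH2:1][C@@H:3](C)[CH:7]=[CH2:6])cc1`, and how far does that number differ from level to level?

On the left, Si1 is bonded to two hydrogens, to C6 and to an aryl ring that carries an acetyl group para to silicon. C6 is a methylene carbon joined to C7, which bears one hydrogen. C7 is double-bonded to C3, and C3 bears a hydrogen and a methyl group. On the right, Si1 is bonded to C3, and C3 carries a vinyl group whose methylene end is C6. Si1-C3 forms and Si1-C6 breaks. C6-C7 rises to a double bond and C7-C3 drops to a single bond. The aryl ring and its acetyl group are drawn alike on both sides. As drawn, from left to right, this step is a 1,3-silyl shift of an allylsilane.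

The saddle point and the minima on both sides were optimised at B3LYP-D3(BJ)/def2-SVP in gas phase, the geometry's own level. Two further levels are single points on those geometries: B3LYP/def2-SVP and B3LYP-D3(BJ)/6-31G(d). What barrier does each level give? What reaction energy belongs to each? How far does each single point stand from the geometry's own level?

For the energies, barriers are counted from the reactant at its lowest located minimum; unless something else is named they are given in electronic energy, in the gas phase, at B3LYP-D3(BJ)/def2-SVP. The calculation assigns the step a barrier in electronic energy above the reactant at its lowest located minimum at B3LYP-D3(BJ)/def2-SVP in the gas phase that comes to 48.8 kcal/mol. Of the two single points, one yields a barrier in electronic energy above the reactant at its lowest located minimum at B3LYP/def2-SVP//B3LYP-D3(BJ)/def2-SVP in the gas phase that comes to 49.1 kcal/mol. The other, with a second basis set, yields a barrier in electronic energy above the reactant at its lowest located minimum at B3LYP-D3(BJ)/6-31G(d)//B3LYP-D3(BJ)/def2-SVP in the gas phase that comes to 48.3 kcal/mol.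

Next come the two sides of the step. The geometry's own level brings a 3.9 kcal/mol reaction energy in electronic energy between the separate, relaxed molecules of the two sides at B3LYP-D3(BJ)/def2-SVP in the gas phase. From the first single point comes a 4.6 kcal/mol reaction energy in electronic energy between the separate, relaxed molecules of the two sides at B3LYP/def2-SVP//B3LYP-D3(BJ)/def2-SVP in the gas phase. From the second comes a 3.8 kcal/mol reaction energy in electronic energy between the separate, relaxed molecules of the two sides at B3LYP-D3(BJ)/6-31G(d)//B3LYP-D3(BJ)/def2-SVP in the gas phase.

Now the shifts of the barrier, taken in the same order of levels. At B3LYP-D3(BJ)/def2-SVP, in electronic energy, the D3(BJ) dispersion term moves the barrier, counted from the reactant at its lowest located minimum, by 0.3 kcal/mol, which counts as about the same. For the change of basis set, going from B3LYP-D3(BJ)/def2-SVP to B3LYP-D3(BJ)/6-31G(d)//B3LYP-D3(BJ)/def2-SVP, in electronic energy in the gas phase, moves the barrier, counted from the reactant at its lowest located minimum, by 0.6 kcal/mol, which counts as about the same.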